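Notes on this pair. The 3,5-difluorophenyl member: `CC(C)(C)[S@:2](=[O:5])[S:4][CH2:3]c1cc(F)cc(F)c1>>CC(C)(C)[S:2][OH:5].Fc1cc(F)cc([CH:3]=[S:4])c1`. The 2-furyl member: `CC(C)(C)[S@:2](=[O:5])[S:4][CH2:3]c1ccco1>>CC(C)(C)[S:2][OH:5].c1coc([CH:3]=[S:4])c1`.

The two reactions shown share their class: either one, taken from left to right as drawn, is a syn elimination of a thiosulfinate over five centres, giving a thiocarbonyl compound and a sulfenic acid.

The single change between the two structures: the group on C3 is a 3,5-difluorophenyl ring in one member and a 2-furyl ring in the other. Left-hand side, in each member: one molecule, the thiosulfinate. A tert-butyl group stands on S2, S2 carries O5 through a double bond and S4 through a single bond, and S4 is bonded to C3, which bears H3, a second hydrogen and the varied ring. Right-hand side: two separate molecules. One is the sulfenic acid, with the tert-butyl group on S2 and the chain S2, O5, H3; it is the same molecule in both members and holds none of the varied group. The other is the thiocarbonyl compound, where one hydrogen remains on C3 beside the varied ring.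

Bond changes, for both members: H3-O5 forms. H3-C3 breaks. S4-S2 breaks, which leaves two molecules. S2-O5 drops to a single bond. C3-S4 rises to a double bond.

The varied group stands directly on C3 on both sides, on an atom whose bonds change, and is attached through a ring carbon. In the 3,5-difluorophenyl member the ring has six atoms, and the two fluorine atoms stand further off, each on a carbon separated from the attachment carbon by one ring carbon. In the 2-furyl member the ring has five atoms, and the attachment carbon is next to the ring oxygen.

A difference of 1.0 kcal/mol or less is too close to call; above that, the lower reaction energy is the more negative or less positive one; in the solvent model no structure is relaxed again: reactants and products stand as optimised in the gas phase; one definition serves both members: right-hand side less left-hand side, taken between the separate, relaxed molecules of the two sides; what is compared throughout is the electronic reaction energy at B3LYP-D3(BJ)/def2-SVP.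

Taken in the gas phase, the reaction energy is 15.4 kcal/mol in the 3,5-difluorophenyl member's case and 11.5 kcal/mol in the 2-furyl member's: the 2-furyl member is lower in reaction energy by 3.9 kcal/mol.

In a conductor-like polarizable continuum model of acetonitrile, 13.4 kcal/mol is computed as the reaction energy of the 3,5-difluorophenyl member, 8.8 kcal/mol as that of the 2-furyl member; the 2-furyl member's reaction energy is the lower of the two, by 4.6 kcal/mol.

Subtracting the 3,5-difluorophenyl member's reaction energy from the 2-furyl member's gives the energy of a formal exchange: the 2-furyl member's reaction forwards, the 3,5-difluorophenyl member's backwards.

The 3,5-difluorophenyl member's reaction energy shifts by -2.0 kcal/mol between the gas phase and the conductor-like model of acetonitrile; the 2-furyl member's shifts by -2.7 kcal/mol; with its sign, the difference is -3.9 kcal/mol before and -4.6 kcal/mol after the change, 0.7 kcal/mol apart.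

For this class the count runs over 82 pairs, which draw on 64 reactions: a pair's difference changes by a median of 0.5 kcal/mol, against 2.2 kcal/mol for a reaction energy alone, both as sizes; in eight pairs out of ten the change is 1.1 kcal/mol or less; for the 65 pairs that can be ranked in the gas phase, the ranking in the conductor-like model of acetonitrile is the same in 60, reversed in none and too close to call in 5; this pair is one of the pairs counted for the class.

In the case of one more pair from this class, estimate the difference in the conductor-like model of acetonitrile by the one in the gas phase; eight times out of ten the two lie within 1.1 kcal/mol; the lower member stays the lower in 60 of 65 pairs that can be ranked; a difference changes by 0.5 kcal/mol in the median, a reaction energy on its own shifts by 2.2 kcal/mol: at least twice as much; the counts compare one setting with the other and give no verdict on the continuum model.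

This pair: a change of 0.7 kcal/mol in the difference, within the 1.1 kcal/mol that covers eight pairs in ten; the ranking is the same both times: the 2-furyl member lies lower in the gas phase and in the conductor-like model of acetonitrile.

How often such an estimate holds was counted on some computed cases of the class; for further cases it may hold less often.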